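Look at the reactant, `N[C:2](=O)[C@H:6](O)[C:7](O)=[O:8]`, and see what hangs on each reacting atom. C6 is the carbon in the middle: it carries a hydrogen, a hydroxyl group, the amide carbon C2 and the acid carbon C7. C2 bears an amino group and its own carbonyl oxygen. C7 bears a hydroxyl group and is doubly bonded to O8. Now look at the product, `N[C:2](=O)[O:8]/[C:7](O)=[CH:6]/O`. Which bonds differ? C2-O8 forms and C6-C2 breaks, so the amide group moves from carbon to oxygen. In the drawing, C6-C7 rises to a double bond, and C7-O8 drops to a single bond. The four reacting atoms C2, C6, C7 and O8 make a ring of four atoms at the transition state.

What would you say from the structures alone? A forecaster who saw no number reasoned that O8 is the nucleophilic end of the acid group and that C2 is an electrophilic carbonyl carbon. It therefore expected O8 to lean toward C2 at the outset, and it expected the carbon-carbon bond to lengthen only once the oxygen was essentially bound. From that sequence the forecaster inferred a profile in two stages. The forecaster judged the product to be not obviously more stable than the reactant, so it expected a transition state roughly midway. The forecaster argued that the four-membered geometry and the twisting of the amide group out of conjugation should make the climb costly, and it thought that the hydroxyl on C6 and the carbonyl on C2 would ease it relative to a simple alkyl shift.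

Now walk along the computed path with me. Two conventions come ahead of the numbers. For the energies, energies are given in electronic energy at B3LYP-D3(BJ)/def2-SVP in the gas phase, unless something else is named, and a barrier is counted from the minimum at the reactant end of the path. For the bonds, bond orders are Wiberg bond orders in the IAO basis and charges are IAO charges.

How high is the top? The calculation gives a barrier in electronic energy above the minimum at the reactant end of the path at B3LYP-D3(BJ)/def2-SVP in the gas phase that comes to 74.8 kcal/mol. With the second functional on the same geometry you get a barrier in electronic energy above the minimum at the reactant end of the path at ωB97M-V/def2-TZVP//B3LYP-D3(BJ)/def2-SVP in the gas phase that comes to 76.4 kcal/mol. On the height, the blind forecast of 52.0 kcal/mol for the barrier in electronic energy above the minimum at the reactant end of the path at B3LYP-D3(BJ)/def2-SVP in the gas phase lies 22.8 kcal/mol under the calculated value.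

Where on the path does that top lie? In the calculation, the transition state comes at 42% of the stretch of the path in which the bonds change. The blind forecast that the transition state would be central holds: judged by how far the bond changes have come, the transition state is central.

Step just past the top and look at the two bonds to C2, the one to oxygen and the one to carbon: 49% into the stretch of the path in which the bonds change, the electronic energy at B3LYP-D3(BJ)/def2-SVP in the gas phase stands at 69.9 kcal/mol above the minimum at the reactant end of the path; C2-O8 is 1.70 Å long (bond order 0.59), C6-C2 is 2.28 Å long (0.14).

Which of the two bonds goes ahead of the other? Two markers speak to that: C6-C2 is half changed at 35% of the stretch of the path in which the bonds change, and C2-O8 is half changed at 46% of that stretch. As for the sequence, the blind forecast that C2-O8 would change before C6-C2 along the path is one that the numbers lean against: they put C6-C2 ahead, though not by enough on every measure for a firm call.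

And the shape of the profile as a whole? The forecast that the path would run in two stages does not hold: the path has a single stage.

Finally go to the product end of the stretch and check the same two distances around C2 once again, along with the energy there: 99% into the stretch of the path in which the bonds change, the electronic energy at B3LYP-D3(BJ)/def2-SVP in the gas phase stands at 34.6 kcal/mol above the minimum at the reactant end of the path; C2-O8 is 1.40 Å long (bond order 0.91), C6-C2 is 2.75 Å long (0.01).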